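I start at the reactant end, with two separate molecules and every bond as drawn: `[CH:2]#[N+:7][NH-:4].c1cc([C:9]#[CH:5])ccn1>>c1cc(-[c:9]2[cH:2][n:7][nH:4][cH:5]2)ccn1`. I take the chain of three heavy atoms. C2 carries one hydrogen and a triple bond to N7. N7 bears the formal plus charge and is bonded to N4. N4 carries one hydrogen and the formal minus charge. Now the other molecule. It has a six-membered ring with one nitrogen, and the carbon opposite that nitrogen carries C9. C9 is joined by a triple bond to C5, the terminal carbon, which carries one hydrogen.

The step drawn here, read from left to right, is a 1,3-dipolar cycloaddition of a nitrile imine to an alkyne.

Next I read the right side. I count a five-membered ring: C9, C2, N7, N4, C5. Two bonds form, C2-C9 and N4-C5. The labels settle who meets whom: C2 pairs with C9, and N4 pairs with C5. C9 keeps the six-membered ring as its substituent, and it stands between C2 and C5. C2, C5 and N4 each keep their hydrogen, and N7 carries none. The formal charges of the chain are gone on the right. C2-N7, N7-N4 and C9-C5 all stay in the new ring.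

That is what the drawing gives me. The rest has to come from the calculation, and I fix its terms now. What follows is electronic energy at B3LYP-D3(BJ)/def2-SVP in the gas phase wherever nothing else is named, with each barrier counted from the complex of the two partners. The bond orders are of Wiberg's kind, in the IAO basis.

I look at the gaps C2-C9 and N4-C5 on the climb. The point at 22% of the stretch of the path in which the bonds change has an electronic energy at B3LYP-D3(BJ)/def2-SVP in the gas phase of 11.4 kcal/mol above the complex of the two partners, with 2.37 Å for C2-C9 (bond order 0.21), 2.32 Å for N4-C5 (0.23).

How high is the barrier? The calculation gives a barrier of 11.4 kcal/mol at B3LYP-D3(BJ)/def2-SVP in the gas phase, in electronic energy, above the complex of the two partners. Beside it stands a barrier of 12.2 kcal/mol at ωB97M-V/def2-TZVP//B3LYP-D3(BJ)/def2-SVP in the gas phase, in electronic energy, above the complex of the two partners.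

Where does the transition state lie? At the transition state the two forming bonds stand, on average, at 16% of their change in bond order; under 40% counts as early and over 60% as late, so it is early; the per cent of the stretch measures something else, the place on the way. I note one plain fact about the profile. The path has a single stage.

I stay with C2-C9 and N4-C5 and follow them toward the right side of the drawing. The point at 97% of the stretch of the path in which the bonds change has an electronic energy at B3LYP-D3(BJ)/def2-SVP in the gas phase of 87.8 kcal/mol below the complex of the two partners, with 1.48 Å for C2-C9 (bond order 1.21), 1.47 Å for N4-C5 (1.18). The path goes on beyond the point at 97% of that stretch: the energy there is still 17.5 kcal/mol above the minimum at the product end of the path. The whole step has a reaction energy of -105.3 kcal/mol at B3LYP-D3(BJ)/def2-SVP in the gas phase, in electronic energy, between the minima at the two ends of the path.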